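What happens to the bonds in the step `C[NH:8]O.C[CH2:1][C:4](=O)O>>C[CH3:1].C[N:8](O)[C:4](=O)O`, and how high is its barrier?

Sorted by what happens to the bonds, this step stands with steps that start from two molecules, from a public data set, recomputed at one level, in which likewise a carbon-hydrogen bond forms, a carbon-nitrogen bond forms, a carbon-carbon bond breaks and a hydrogen-nitrogen bond breaks. The sorting looks at the changing bonds and at which of them share an atom, at nothing beyond in the molecules; the members hold up to 10 non-hydrogen atoms.

C1-H8 and C4-N8 have to be made, and N8-H8 and C1-C4 have to be broken. The first molecule, `C[NH:8]O`, is methylhydroxylamine: N8 carries a methyl group, a hydroxyl group and the hydrogen H8. The second molecule, `C[CH2:1][C:4](=O)O`, is propanoic acid. Its methylene carbon C1 bears a methyl group and two hydrogens and is bonded to C4, the carboxyl carbon, which bears a carbonyl oxygen and a hydroxyl group. All four species are neutral as drawn. At the saddle point the reacting atoms C1, C4, N8 and H8 form a ring of four atoms. Ethane, `C[CH3:1]`, holds the new bond C1-H8, and its carbon C1 bears a methyl group and three hydrogens. The carbamic acid `C[N:8](O)[C:4](=O)O` holds the new bond C4-N8, and its nitrogen N8 bears a methyl group, a hydroxyl group and the carboxyl carbon C4.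

In this class two molecules meet at the saddle point; its barriers here are measured from the separated molecules, at B3LYP-D3(BJ)/def2-SVP, gas phase, on that level's own geometries and harmonic frequencies. Vibrations keep half a quantum each even at absolute zero: the zero-point energy; its change on the way to the saddle point goes into the barrier. -2.8 kcal/mol: that is the correction of this step, whose barrier is 63.7 kcal/mol in electronic energy and 60.9 kcal/mol with zero-point energy. Among 88 steps of this class the correction runs from -2.9 kcal/mol to -0.5 kcal/mol in four cases of five, with -1.9 kcal/mol as its median; the step told here lies inside that range. The rule to carry over: electronic barrier less 1.9 kcal/mol gives the barrier with zero-point energy, within 1.4 kcal/mol for at least four in five counted steps. Here: 63.7 kcal/mol less 1.9 kcal/mol leaves 61.8 kcal/mol, against 60.9 kcal/mol computed: 0.9 kcal/mol apart, inside the margin. On the same geometries the more reliable ωB97M-V/def2-TZVP gives this step an electronic barrier of 71.5 kcal/mol.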